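`COC(=O)[N-:7][N+:2](C)=[CH2:6].Fc1cccc([C:9]#[CH:1])c1`

How does the barrier of this reaction respond when the group on C9 is switched from 3-fluorophenyl to cyanomethyl?

Let us start with what the drawing gives us. This is the reaction for the 3-fluorophenyl partner: `COC(=O)[N-:7][N+:2](C)=[CH2:6].Fc1cccc([C:9]#[CH:1])c1>>COC(=O)[N:7]1[N:2](C)[CH2:6][CH:1]=[C:9]1c1cccc(F)c1`. The molecule common to both reactions is `COC(=O)[N-:7][N+:2](C)=[CH2:6]`. In it, N2 carries a methyl group and stands between the methylene end C6 and N7, and N7 carries the methoxycarbonyl group. The two alkynes are `[CH:1]#[C:9]c1cccc(F)c1` and `[CH:1]#[C:9]CC#N`. In each, C1 is the terminal carbon and holds a hydrogen, while C9 holds the group that varies. The bonds that form are C6-C1 and N7-C9, so the varied group sits on an atom that gains a bond. In the 3-fluorophenyl member a ring carbon is joined directly to C9, with the fluorine meta to that point. In the cyanomethyl member a saturated carbon stands between C9 and the cyano group.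

From these structures alone, one would expect the aryl ring to matter through its conjugation with the triple bond. The forecaster reasoned that a conjugated ring should stabilise the centre developing at C9. The saturated carbon of the cyanomethyl group would offer no such conjugation. The forecaster concluded that the 3-fluorophenyl member should have the lower barrier, and it guessed a size for the gap.

What follows is electronic energy at ωB97M-V/def2-TZVP on geometries from B3LYP-D3(BJ)/def2-SVP in the gas phase, with each barrier counted from the separated molecules, wherever nothing else is named. On the direction of the effect, the blind forecast that the 3-fluorophenyl member would have the lower barrier does not hold: the barrier in electronic energy above the separated molecules at ωB97M-V/def2-TZVP//B3LYP-D3(BJ)/def2-SVP in the gas phase for the cyanomethyl member, 5.1 kcal/mol, is lower than that for the 3-fluorophenyl member, 6.3 kcal/mol. The blind forecast of 2.0 kcal/mol for the gap by which the 3-fluorophenyl member would lie below the other, both barriers taken in electronic energy above the separated molecules at ωB97M-V/def2-TZVP//B3LYP-D3(BJ)/def2-SVP in the gas phase, came out 3.2 kcal/mol too large. Stated from one member to the other, the barrier in electronic energy above the separated molecules at ωB97M-V/def2-TZVP//B3LYP-D3(BJ)/def2-SVP in the gas phase of the 3-fluorophenyl member lies 1.2 kcal/mol above that of the cyanomethyl member. Beside that stands a second comparison: the barrier in electronic energy above the separated molecules at B3LYP-D3(BJ)/def2-SVP in the gas phase for the cyanomethyl member, -0.5 kcal/mol, and that for the 3-fluorophenyl member, -0.3 kcal/mol, are about the same.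

Now take the transition states in turn. One convention comes in here: the charges are IAO charges and the bond orders are of Wiberg's kind, in the IAO basis, at B3LYP-D3(BJ)/def2-SVP. The changed group stands on C9. The bond to ask about next is N7-C9. N7-C9 at the transition state of the cyanomethyl member, 2.31 Å, is shorter than that bond at the transition state of the 3-fluorophenyl member, 2.53 Å. The other new bond joins the terminal carbon C1 to C6. C6-C1 at the transition state of the cyanomethyl member, 2.27 Å, is longer than that bond at the transition state of the 3-fluorophenyl member, 2.15 Å. At the transition state of the 3-fluorophenyl member, N7-C9 is less advanced than C6-C1. As for the place on the path, the transition state is early in both members. The reacting atoms also carry charges, and there the two members are about the same in the charge on C6, the charge on N7, the charge on C1 and the charge on C9, all at the transition state. At the end of the step the new ring is closed, and the reaction energy in electronic energy between the separate, relaxed molecules of the two sides at ωB97M-V/def2-TZVP//B3LYP-D3(BJ)/def2-SVP in the gas phase for the 3-fluorophenyl member, -65.7 kcal/mol, is higher than that for the cyanomethyl member, -71.0 kcal/mol.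

Does the barrier go with the N7-C9 distance at the transition state?

In this pair the lower barrier in electronic energy above the separated molecules at ωB97M-V/def2-TZVP//B3LYP-D3(BJ)/def2-SVP in the gas phase goes with the shorter N7-C9 distance at the transition state.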